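The diene `[CH2:2]=[CH:3]/[CH:6]=[CH:5]/B(OC)OC` carries a dimethoxyboryl group directly on C5, one of its two terminal carbons, and the aldehyde `[O:1]=[CH:7]CF` carries a fluoromethyl group on its carbonyl carbon C7: `COB(OC)/[CH:5]=[CH:6]/[CH:3]=[CH2:2].FC[CH:7]=[O:1]>>COB(OC)[C@@H:5]1[CH:6]=[CH:3][CH2:2][C@@H:7](CF)[O:1]1`. The group on C5 therefore sits on an atom that forms a new bond. Two bonds form, C2-C7 and C5-O1, and the product contains a ring of six atoms. C7-O1 drops to a single bond, as do C2-C3 and C6-C5, while C3-C6 rises to a double bond. The second member has hydrogen on C5 and starts from `C=CC=C`, with the same aldehyde: `[CH2:2]=[CH:3][CH:6]=[CH2:5].FC[CH:7]=[O:1]>>FC[C@@H:7]1[CH2:2][CH:3]=[CH:6][CH2:5][O:1]1`.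

The forecaster reasoned that boron offers an empty orbital close to the forming carbon-oxygen bond. The lone pair of O1 should lean onto that boron, and the boryl group should then act as an internal Lewis acid that polarizes the carbonyl. The forecaster argued that the two methoxy groups would temper this contact. Delocalization of the diene's electrons toward the boryl end would slow the reaction by itself. The forecaster judged that the boron-oxygen contact would outweigh that. It expected the dimethoxyboryl member to reach its transition state more easily, and it guessed the size of the gap as well.

The level is ωB97M-V/def2-TZVP//B3LYP-D3(BJ)/def2-SVP in the gas phase, the energies are given in electronic energy and a barrier is counted from the separated molecules, unless something else is named. The members are compared by their exo transition states, and the endo ones are left out. The blind forecast that the dimethoxyboryl member would have the lower barrier holds: the barrier in electronic energy above the separated molecules at ωB97M-V/def2-TZVP//B3LYP-D3(BJ)/def2-SVP in the gas phase for the hydrogen member, 24.0 kcal/mol, is higher than that for the dimethoxyboryl member, 22.7 kcal/mol. On the size of the gap, the blind forecast of 3.0 kcal/mol for the gap by which the dimethoxyboryl member would lie below the other, both barriers taken in electronic energy above the separated molecules at ωB97M-V/def2-TZVP//B3LYP-D3(BJ)/def2-SVP in the gas phase, came out 1.7 kcal/mol too large, which counts as a hit. In the calculation, the barrier in electronic energy above the separated molecules at ωB97M-V/def2-TZVP//B3LYP-D3(BJ)/def2-SVP in the gas phase of the dimethoxyboryl member lies 1.3 kcal/mol below that of the hydrogen member.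

The transition states come next, and by bond order is meant the Wiberg bond order in the IAO basis, by charge the IAO charge, at B3LYP-D3(BJ)/def2-SVP. The group stands on C5. The bond to ask about at that carbon is C5-O1. C5-O1 at the transition state of the hydrogen member, 2.06 Å, is shorter than that bond at the transition state of the dimethoxyboryl member, 2.18 Å. The other new bond is C2-C7, at the opposite end of the ring: C2-C7 at the transition state of the dimethoxyboryl member, 1.96 Å, is shorter than that bond at the transition state of the hydrogen member, 2.05 Å. Within the boryl member, at the transition state of the dimethoxyboryl member, C2-C7 is further along than C5-O1, and the transition state is central in both members. Turning to the oxygen, the charge on O1 at the transition state of the hydrogen member, -0.45 e, is more positive than that at the transition state of the dimethoxyboryl member, -0.48 e. For the three carbons that take part in the new bonds, the two members are about the same in the charge on C2, the charge on C5 and the charge on C7, all at the transition state. At the end of the step, the reaction energy in electronic energy between the separate, relaxed molecules of the two sides at ωB97M-V/def2-TZVP//B3LYP-D3(BJ)/def2-SVP in the gas phase for the dimethoxyboryl member, -25.7 kcal/mol, is higher than that for the hydrogen member, -29.8 kcal/mol.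

Does the C2-C7 distance at the transition state go along with the barrier here?

In this pair the lower barrier in electronic energy above the separated molecules at ωB97M-V/def2-TZVP//B3LYP-D3(BJ)/def2-SVP in the gas phase goes with the shorter C2-C7 distance at the transition state.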